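The groups on and next to the reacting atoms can be read off the labelled reaction `C[C:8]1=[C:9](c2ccccc2)[N:2](C)[C:3](=[O:4])[C:6]1=O>>C[C:8](/[C:9](c1ccccc1)=[N:2]/C)=[C:6]=O.[C-:3]#[O+:4]`. The step drawn here, read from left to right, is a loss of carbon monoxide from a pyrrole-2,3-dione to an imidoylketene.

The reactant is a five-membered ring of N2, C3, C6, C8 and C9. N2, the one nitrogen atom of the ring, bears a methyl group and is bonded to C3 and C9. C9 bears a phenyl group and C8 a methyl group, and these two carbon atoms share the one carbon-carbon double bond of the ring. C3 and C6 are neighbours in the ring, and each is a carbonyl carbon: C3 holds O4, and C6 holds an oxygen atom that carries no label. C3 has three neighbours, N2, C6 and O4, and each of its three bonds changes in this step. C6 stands between C3 and C8, and C8 stands between C6 and C9. No ring atom bears a hydrogen atom, and no hydrogen atom moves.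

Two bonds break, N2-C3 and C3-C6, and both of them are bonds of C3. The ring opens, and C3 departs with O4 as its only partner. C3-O4 rises to a triple bond in carbon monoxide, `[C-]#[O+]`. The other product, `C/[N:2]=[C:9](/[C:8](C)=[C:6]=O)c1ccccc1`, is an open chain. In it, N2-C9 rises to a double bond, C8-C9 drops to a single bond, and C6-C8 rises to a double bond. What is new is a ketene unit at C6 and C8, with C8 keeping its methyl group, and a carbon-nitrogen double bond between C9, still bearing the phenyl group, and N2, still bearing its methyl group.

Electronic energies in the gas phase, barriers from the reactant at its lowest located minimum; both levels on geometries from B3LYP-D3(BJ)/def2-SVP. -2.7 kcal/mol: by so much this step's barrier moves from B3LYP-D3(BJ)/def2-SVP, 50.7 kcal/mol, to ωB97M-V/def2-TZVP, 48.0 kcal/mol. The 84 steps of its class computed alike show -2.6 kcal/mol in the median for that change, eight of ten between -3.9 kcal/mol and -1.6 kcal/mol: this step lies inside that span. Add the class's median to a barrier at B3LYP-D3(BJ)/def2-SVP: in eight of ten or more of these steps the sum lay within 1.3 kcal/mol of the barrier at ωB97M-V/def2-TZVP; on a next step of the class allow for as much. This step's own sum, 48.1 kcal/mol, misses its barrier at ωB97M-V/def2-TZVP by 0.1 kcal/mol: within the allowance.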